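A: On seeing the structures, the forecaster thought of an intramolecular hydrogen shift. The reactant is `Nc1c[nH]c(O)n1` and the product is drawn as `[NH-][C+]1CN[C+](O)[N-]1`. With labels the step is `Oc1n[c:7]([NH2:9])[cH:3][nH]1>>O[C+]1[N-][C+:7]([NH-:9])[CH2:3]N1`.

B: What can be read off the drawing itself?

A: H9 is bonded to the exocyclic nitrogen N9 in the reactant and to the ring carbon C3 in the product. N9-H9 breaks and C3-H9 forms. N9 and C3 are both bonded to C7, so the reacting atoms N9, C7, C3 and H9 make a ring of four at the saddle point.

B: How did the forecaster get from that ring to a barrier?

A: The forecaster reasoned that a hydrogen bridging over C7 at acute angles could not keep good overlap with both N9 and C3. It expected both partial bonds to be long and weak for that reason. The forecaster argued that such a four-centre shift would be costly in itself. It also expected the five-membered ring to give up its cyclic stabilisation, which should add to the cost. The forecaster assumed that the hydroxy group and the ring nitrogens would do almost nothing for the reacting atoms.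

B: And the look of the transition state?

A: The forecaster judged that the product would lie above the reactant. It inferred that the transition state should therefore look like the product, with the nitrogen-hydrogen bond already stretched and the carbon-hydrogen bond partly made. The two partial bonds were expected to be of like length, and the forming one was guessed to be somewhat the longer.

B: Then the geometry. What does the saddle point show for the two bonds to H9?

A: The calculation gives lengths of 1.48 Å for C3-H9 and 1.34 Å for N9-H9 at the transition state. For reference it gives N9-H9 measuring 1.01 Å in the reactant as the data set optimised it, and C3-H9 measuring 1.09 Å in the product as the data set optimised it. The saddle point has a single imaginary frequency of 2064i cm-1.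

B: Lengths are one yardstick. What about bond orders?

A: A convention is needed here: charges are IAO charges and bond orders are Wiberg bond orders in the IAO basis, at B3LYP-D3(BJ)/def2-SVP on the data set's geometries. The calculation gives a bond order of 0.41 for C3-H9 at the transition state and a bond order of 0.44 for N9-H9. On how far each has come: C3-H9 has made 44% of its change in bond order, and N9-H9 has made 53% of its change in bond order. The overall figure is this: on average the two forming and breaking bonds stand at 48% of their change in bond order.

B: And the two heavy-atom bonds in the four-membered ring?

A: The calculation gives a bond order of 1.51 for N9-C7 and a bond order of 1.09 for C7-C3.

B: Does charge pile up on the carbon that takes H9?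

A: For C3 the calculation gives a charge of -0.22 e on C3 in the reactant as the data set optimised it, beside a charge of -0.36 e on C3 at the transition state.

B: Now the energies. Which convention applies?

A: For what follows, unless something else is named, an energy here is an electronic energy at ωB97X-D3/def2-TZVP in the gas phase, and a barrier is counted from the reactant as the data set optimised it. The energies at ωB97X-D3/def2-TZVP are those of the data set of Grambow, Pattanaik and Green; the set checked that the motion of the imaginary mode fits the bonds that change and reports no path followed down from the saddle point; bond orders, charges and any energy named at B3LYP-D3(BJ)/def2-SVP are ours, on the data set's geometries.

B: How high is the saddle point?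

A: The calculation gives a barrier of 71.9 kcal/mol in electronic energy at ωB97X-D3/def2-TZVP in the gas phase (above the reactant as the data set optimised it).

B: And the two sides against each other?

A: The calculation gives a reaction energy of 1.4 kcal/mol in electronic energy at ωB97X-D3/def2-TZVP in the gas phase (between the two sides as the data set optimised them). For the way back it gives a 70.5 kcal/mol reverse barrier in electronic energy at ωB97X-D3/def2-TZVP in the gas phase (above the product as the data set optimised it).

B: Then the guesses, one at a time. The barrier?

A: On the height: the blind forecast of 72.0 kcal/mol for the barrier in electronic energy at ωB97X-D3/def2-TZVP in the gas phase (above the reactant as the data set optimised it) came out 0.1 kcal/mol too high, which counts as a hit.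

B: The forming bond?

A: On its length: the blind forecast of 1.42 Å for C3-H9 at the transition state came out 0.06 Å too short, which counts as a hit.

B: The breaking bond?

A: On its length: the forecast of 1.38 Å for N9-H9 came out 0.04 Å too long, which counts as a hit.

B: And the position of the transition state?

A: On that point: the blind forecast that the transition state would be late does not hold: this is a central transition state.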